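The forecaster's first thought was that a hydrogen would have to cross a cramped ring of four reacting atoms. The reactant `C[CH:4]1CC(C)(O)[C:9]1(C)[NH2:3]` is a cyclobutane in which C9 bears an amino group and a methyl group. Its ring neighbour C4 bears a methyl group. In the product `[H]/[N:3]=[C:9](\C)C(C)(O)C[CH2:4]C` the ring is open. N3-H3 breaks, C4-C9 breaks, C4-H3 forms, and C9-N3 rises to a double bond.

How high would such a crossing come out? The forecaster reasoned that the migrating hydrogen would bridge two poorly aligned atoms, so the barrier should start from a high intrinsic value. It expected the opening of the small ring to pull that value down somewhat. It also expected the nitrogen lone pair to steady any positive charge that might grow on C9 as the ring bond stretches.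

Where on the path would the saddle point lie? The forecaster expected a middle position, with the ring bond stretched yet still present. It expected the bond from nitrogen to hydrogen to be elongated and the new bond to carbon to be partly made.

The geometry comes before any energy. In the reactant the optimised structure has N3-H3 measuring 1.02 Å at the reactant end of the path, and the same bond is found as N3-H3 measuring 1.38 Å at the transition state. For this distance, the forecast of 1.30 Å for N3-H3 is 0.08 Å shorter than the calculated value and counts as a hit.

The ring bond is the next question. The reactant minimum shows C4-C9 measuring 1.57 Å at the reactant end of the path, and the saddle point shows C4-C9 measuring 2.02 Å at the transition state. The forecast of 2.10 Å for C4-C9 is 0.08 Å longer than the calculated value and counts as a hit.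

What moves in the imaginary mode? The saddle point carries a single imaginary frequency of 1985i cm-1. Within that mode, C4-H3 makes up 56% of the stretching of the three forming and breaking bonds in the imaginary mode, and N3-H3 makes up 43% of the stretching of the three forming and breaking bonds in the imaginary mode.

How high is the climb? A convention is needed at this point: the level is ωB97M-V/def2-TZVP//B3LYP-D3(BJ)/def2-SVP in the gas phase and the energies are given in electronic energy, unless something else is named; a barrier is counted from the minimum at the reactant end of the path. The computed path has an 84.8 kcal/mol barrier in electronic energy above the minimum at the reactant end of the path at ωB97M-V/def2-TZVP//B3LYP-D3(BJ)/def2-SVP in the gas phase. On the height, the blind forecast of 56.0 kcal/mol for the barrier in electronic energy above the minimum at the reactant end of the path at ωB97M-V/def2-TZVP//B3LYP-D3(BJ)/def2-SVP in the gas phase lies 28.8 kcal/mol under the calculated value.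

How far have the bonds come at the top? A word on terms: by bond order is meant the Wiberg bond order in the IAO basis, by charge the IAO charge, at B3LYP-D3(BJ)/def2-SVP. For the hydrogen's old bond, N3-H3 has covered 68% of the way to its product bond order at the transition state, and for its new one, C4-H3 has covered 17% of the way to its product bond order. For the ring bond, C4-C9 has covered 57% of the way to its product bond order. The calculation adds that on average the three forming and breaking bonds stand at 47% of their change in bond order. As to the place of the saddle point on the path, the blind forecast that the transition state would be central holds: the saddle point is central.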